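Bonds to make and break, read off the drawing: `C/[N+:1]([CH2-:10])=[CH:4]/[C:7](C)=[O:3].C[C:8]#[C:6]Br>>C[N:1]1[CH2:10][C:8](C)=[C:6](Br)[C@H:4]1[C:7](C)=[O:3]`. The step drawn here, read from left to right, is a 1,3-dipolar cycloaddition of an azomethine ylide to an alkyne. Two bonds form, C4-C6 and C10-C8, and none breaks. One molecule is the ylide. Its three-atom chain consists of C10, a methylene end with the formal negative charge; N1, which has the formal positive charge and a methyl group; and C4, joined to N1 by a double bond. C4 holds one hydrogen and an acetyl group, in which C7 is the carbonyl carbon, O3 its oxygen, and a methyl group stands on C7. The other molecule is a bromoalkyne: a methyl group on C8, bromine on C6, and a triple bond between C8 and C6. In the product, N1, C10, C8, C6 and C4 make a five-membered ring with no formal charges. N1 is a neutral amine nitrogen with three single bonds. C6-C8 is a double bond in that ring, and C4 is a stereocentre with the configuration as drawn. Each barrier stands above the separated molecules; the structures are the gas-phase ones throughout, and a solvent model is laid on them in single-point calculations; all barriers rest on electronic energies from B3LYP-D3(BJ)/def2-SVP. This step has a barrier of 3.4 kcal/mol in the gas phase and one of 5.8 kcal/mol in a conductor-like polarizable continuum model of acetonitrile; the shift with the change of medium is +2.4 kcal/mol. With 142 steps of this class counted, the barrier shifts by a median of +2.6 kcal/mol, in eight of ten steps by +1.8 kcal/mol to +3.2 kcal/mol; this step is one of the counted; it lies within that span. As for a further step of this class, add 2.6 kcal/mol to the value in the gas phase, and the result estimates that step's barrier in the conductor-like model of acetonitrile; that estimate has a margin of 0.8 kcal/mol, the farthest that the span runs from its median; the margin speaks of the shift alone and leaves open whether the continuum model is right. This step's barrier by the rule is 3.4 kcal/mol plus 2.6 kcal/mol, which is 6.0 kcal/mol, while the conductor-like model of acetonitrile gives 5.8 kcal/mol, so that 0.2 kcal/mol lies between the two, inside the margin; without the 2.6 kcal/mol of the rule the gap is 2.4 kcal/mol.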